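Question: for the step `CC[N:3](C)[O:9][CH:5](C)C>>CC[N+:3](C)([O-:9])[CH:5](C)C`, how does the barrier differ among the levels applied to one set of optimised structures?

Begin with what the drawn structures show. In the reactant `CC[N:3](C)[O:9][CH:5](C)C` the nitrogen N3 carries an ethyl group, a methyl group and the oxygen O9. That oxygen is in turn bonded to C5, the central carbon of an isopropyl group, which bears two methyl groups and one hydrogen. All atoms of the reactant are drawn without formal charge. In the product `CC[N+:3](C)([O-:9])[CH:5](C)C` the isopropyl carbon C5 sits on N3. The nitrogen now has four substituents and a formal positive charge, and O9 is bonded to nitrogen alone and holds a formal negative charge.

Two bonds change. C5-O9 breaks, and C5-N3 forms. N3 and O9 are bonded to each other in both structures, so the isopropyl group passes from one atom to its direct neighbour, and a neutral molecule turns into an isomer with separated formal charges.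

The open questions are these. How high is the saddle point for this shift of an alkyl group between adjacent atoms? What does a change of level do to that number when the structures are kept? How do the two minima compare in energy?

Before any energy is named, the convention: the level is B3LYP-D3(BJ)/def2-SVP in the gas phase and the energies are given in electronic energy, unless something else is named; a barrier is counted from the minimum at the reactant end of the path. The saddle point and the minima on both sides were optimised there, and each further level is a single point on those structures.

The shift comes ahead of the barriers themselves. For the migration of C5, going from B3LYP-D3(BJ)/def2-SVP to M06-2X/def2-TZVP//B3LYP-D3(BJ)/def2-SVP, in electronic energy in the gas phase, raises the barrier, counted from the minimum at the reactant end of the path, by 1.4 kcal/mol.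

Now the barriers, one level after another: keeping the structures of the saddle point and of the minima on both sides as B3LYP-D3(BJ)/def2-SVP gave them, the barrier in electronic energy above the minimum at the reactant end of the path in the gas phase is 73.2 kcal/mol at B3LYP-D3(BJ)/def2-SVP, 74.7 kcal/mol at M06-2X/def2-TZVP and 72.2 kcal/mol at ωB97M-V/def2-TZVP.

The reaction energies belong in a paragraph of their own, in the same order of levels. At the geometry's own level the amine oxide end of the path comes out with a reaction energy of 20.8 kcal/mol in electronic energy between the minima at the two ends of the path at B3LYP-D3(BJ)/def2-SVP in the gas phase. The next single point on the two minima yields a reaction energy of 16.6 kcal/mol in electronic energy between the minima at the two ends of the path at M06-2X/def2-TZVP//B3LYP-D3(BJ)/def2-SVP in the gas phase. The remaining level assigns to the same pair of minima a reaction energy of 17.3 kcal/mol in electronic energy between the minima at the two ends of the path at ωB97M-V/def2-TZVP//B3LYP-D3(BJ)/def2-SVP in the gas phase.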